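`C/[CH:8]=[CH:9]/[O:2][C:4](N)=O`

Start with the ring: at the saddle point the reacting atoms O2, C4, C8 and C9 form a ring of four. Now read the step from its structures, `C/[CH:8]=[CH:9]/[O:2][C:4](N)=O>>C[CH:8]([C:4](N)=O)[CH:9]=[O:2]`. In the reactant `C/[CH:8]=[CH:9]/[O:2][C:4](N)=O` the carbamoyl carbon C4 hangs on the oxygen O2, and O2 sits on the alkene carbon C9. In the product `C[CH:8]([CH:9]=[O:2])[C:4](N)=O` that same carbon C4 is attached to C8, the alkene carbon that bears the methyl group. What has to happen? C4-C8 forms. C4-O2 breaks. C9-O2 rises to a double bond, which gives the aldehyde, and C9-C8 drops to a single bond. So the carbamoyl group moves from oxygen to carbon across the three-atom chain O2, C9, C8.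

The saddle point and the minima on both sides of it were optimised at B3LYP-D3(BJ)/def2-SVP, and every other level you will meet today is a single point on those structures. Here is what is open. How high is the barrier for this shift at the level of the geometries? What does each of the other levels give for it? What is the part of the dispersion term?

You need a convention before any energy: barriers are counted from the minimum at the reactant end of the path; unless something else is named they are given in electronic energy, in the gas phase, at B3LYP-D3(BJ)/def2-SVP.

Now the barriers, taken level by level: keeping the structures of the saddle point and of the minima on both sides as B3LYP-D3(BJ)/def2-SVP gave them, the barrier in electronic energy above the minimum at the reactant end of the path in the gas phase is 58.8 kcal/mol at B3LYP-D3(BJ)/def2-SVP, 60.2 kcal/mol at B3LYP/def2-SVP and 63.9 kcal/mol at M06-2X/def2-TZVP.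

What about the two ends of the path? At the level of the geometries the calculation finds a -7.0 kcal/mol reaction energy in electronic energy between the minima at the two ends of the path at B3LYP-D3(BJ)/def2-SVP in the gas phase. With the dispersion term left out you get a -5.3 kcal/mol reaction energy in electronic energy between the minima at the two ends of the path at B3LYP/def2-SVP//B3LYP-D3(BJ)/def2-SVP in the gas phase. The third level in the list yields a -4.8 kcal/mol reaction energy in electronic energy between the minima at the two ends of the path at M06-2X/def2-TZVP//B3LYP-D3(BJ)/def2-SVP in the gas phase.

Only now the shifts, in the same order of levels. As for the dispersion term, at B3LYP-D3(BJ)/def2-SVP, in electronic energy, the D3(BJ) dispersion term lowers the barrier, counted from the minimum at the reactant end of the path, by 1.4 kcal/mol. And for the remaining level, set against B3LYP-D3(BJ)/def2-SVP, M06-2X/def2-TZVP//B3LYP-D3(BJ)/def2-SVP raises the barrier, counted from the minimum at the reactant end of the path, by 5.2 kcal/mol, both in electronic energy in the gas phase.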